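`CC[C:8]1=[CH:1][CH:2]=[CH:3][C@:4]1(C)[CH:9]=O`

Notes to self, structures first. The reactant is a ring of five carbons. C4 is the one saturated ring carbon, and it carries a methyl group and the formyl carbon C9. One ring neighbour of C4 is C8, which bears an ethyl group; the other is C3, which bears only a hydrogen. C1 and C2 complete the ring, each with its hydrogen.

The reaction as drawn is `CC[C:8]1=[CH:1][CH:2]=[CH:3][C@:4]1(C)[CH:9]=O>>CC[C:8]1=[C:4](C)[C@@H:3]([CH:9]=O)[CH:2]=[CH:1]1`.

Reading across the arrow: C9-C3 forms and C9-C4 breaks. C4-C8 and C2-C1 each rise to a double bond, while C3-C2 and C1-C8 each drop to a single bond. C4 keeps its methyl group, and C3 ends up as the saturated ring carbon, holding the formyl group and its hydrogen.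

The step drawn here, read from left to right, is a [1,5]-sigmatropic shift of an acyl group around a cyclopentadiene ring.

Now the blind forecast, all of it in one go. The forecaster reasoned that the formyl group would be an especially good migrator. It thought that the carbonyl could accept electron density from the diene at the transition state. The forecaster reasoned that the ring would hold C9 close to both C4 and C3. It expected this step to be easier than the same motion of a methyl group, an ethyl group or a hydrogen.

For the two ends, the forecaster argued that a diene bearing the ethyl on C8 and the methyl on C4 should be better stabilized than one bearing the ethyl alone. It reasoned that a tertiary centre at C3 should beat the quaternary centre at C4. The forecaster concluded that the product should lie below the reactant.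

Energies next, so the convention goes down first. The setting, unless another is named: electronic energy, ωB97M-V/def2-TZVP//B3LYP-D3(BJ)/def2-SVP, the gas phase, with a barrier measured from the reactant at its lowest located minimum.

How high is the climb? The step has to clear a barrier of 15.6 kcal/mol above the reactant at its lowest located minimum, in electronic energy at ωB97M-V/def2-TZVP//B3LYP-D3(BJ)/def2-SVP in the gas phase.

The blind forecast of 17.0 kcal/mol for the barrier in electronic energy above the reactant at its lowest located minimum at ωB97M-V/def2-TZVP//B3LYP-D3(BJ)/def2-SVP in the gas phase turned out 1.4 kcal/mol too high, which counts as a hit.

Next question: how much does that number depend on the method? Level after level on the same structures (the saddle point and the minima on both sides, from B3LYP-D3(BJ)/def2-SVP), the barrier in electronic energy above the reactant at its lowest located minimum in the gas phase reads 14.5 kcal/mol at B3LYP-D3(BJ)/def2-SVP, 13.7 kcal/mol at M06-2X/6-31G(d), 12.0 kcal/mol at PBE0-D3(BJ)/def2-SVP, 14.7 kcal/mol at ωB97X-D/def2-TZVP and 15.6 kcal/mol at ωB97M-V/def2-TZVP.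

Three shifts belong in these notes, one at a time. Set against B3LYP-D3(BJ)/def2-SVP, M06-2X/6-31G(d)//B3LYP-D3(BJ)/def2-SVP moves the barrier, counted from the reactant at its lowest located minimum, by 0.8 kcal/mol: the two values count as about the same; both barriers are in electronic energy in the gas phase. In the same way, set against B3LYP-D3(BJ)/def2-SVP, ωB97X-D/def2-TZVP//B3LYP-D3(BJ)/def2-SVP moves the barrier, counted from the reactant at its lowest located minimum, by 0.2 kcal/mol: the two values count as about the same; both barriers are in electronic energy in the gas phase. The third comparison has its own sign: set against B3LYP-D3(BJ)/def2-SVP, PBE0-D3(BJ)/def2-SVP//B3LYP-D3(BJ)/def2-SVP lowers the barrier, counted from the reactant at its lowest located minimum, by 2.5 kcal/mol; both barriers are in electronic energy in the gas phase.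

Solvent goes at the end of the list, two continuum models for each of two solvents. For acetonitrile, the barrier, counted from the reactant at its lowest located minimum, moves by 0.1 kcal/mol on the way from the gas phase into a conductor-like polarizable continuum model of acetonitrile, at B3LYP-D3(BJ)/def2-SVP, in electronic energy: the two values count as about the same. The second model gives this: the barrier, counted from the reactant at its lowest located minimum, moves by 0.1 kcal/mol on the way from the gas phase into the SMD (solvation model based on density) continuum model of acetonitrile, at B3LYP-D3(BJ)/def2-SVP, in electronic energy: the two values count as about the same. Turning to toluene, the barrier, counted from the reactant at its lowest located minimum, moves by 0.1 kcal/mol on the way from the gas phase into a conductor-like polarizable continuum model of toluene, at B3LYP-D3(BJ)/def2-SVP, in electronic energy: the two values count as about the same. Its second model completes the set: the barrier, counted from the reactant at its lowest located minimum, moves by 0.2 kcal/mol on the way from the gas phase into the SMD (solvation model based on density) continuum model of toluene, at B3LYP-D3(BJ)/def2-SVP, in electronic energy: the two values count as about the same.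

Where does the step lead? The step has a reaction energy of -0.4 kcal/mol between the minima at the two ends of the path, in electronic energy at ωB97M-V/def2-TZVP//B3LYP-D3(BJ)/def2-SVP in the gas phase. The same path shows a reaction energy of -0.2 kcal/mol between the minima at the two ends of the path, in electronic energy at B3LYP-D3(BJ)/def2-SVP in the gas phase. The step comes out with a reaction energy of 0.0 kcal/mol between the reactant and the product, each at its lowest located minimum, in electronic energy at ωB97M-V/def2-TZVP//B3LYP-D3(BJ)/def2-SVP in the gas phase. The blind forecast of -4.0 kcal/mol for the reaction energy in electronic energy between the reactant and the product, each at its lowest located minimum at ωB97M-V/def2-TZVP//B3LYP-D3(BJ)/def2-SVP in the gas phase turned out 4.0 kcal/mol too low.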